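`C[C:1]#[N+:2][CH-:6]/[C:5](C)=[N:7]/C1CCCC1`

A methyl group sits on C1, a second methyl group on C5 and a cyclopentyl group on N7 in the reaction `C[C:1]#[N+:2][CH-:6]/[C:5](C)=[N:7]/C1CCCC1>>C[c:1]1[n:2][cH:6][c:5](C)[n:7]1C1CCCC1`. As drawn, from left to right, this step is a ring closure of a C-imidoyl nitrile ylide to an imidazole. The reactant is an open chain of five heavy atoms, C1, N2, C6, C5 and N7 in that order. C1 is bonded to N2 by a triple bond, and N2 bears a formal positive charge. C6 carries one hydrogen and a formal negative charge, and it links N2 to C5. C5 is bonded to N7 by a double bond. The two ends of this chain are C1 and N7, and the one bond that forms, C1-N7, joins them. The product is a neutral five-membered ring with both formal charges gone. In its drawing C1-N2 is a double bond, C6-C5 rises to a double bond, and C5-N7 drops to a single bond. C1 bears its methyl group between N2 and N7. N7 is bonded to three carbons: C1, C5 and the attached carbon of the cyclopentyl group. C6 is the one atom of the new ring with a hydrogen. Nothing was optimised in a solvent model: the gas-phase geometries are kept, and the energy in such a model is computed on them as they are; one level serves throughout, B3LYP-D3(BJ)/def2-SVP, and the energies are electronic; each barrier stands above the reactant at its lowest located minimum. From the gas phase to a conductor-like polarizable continuum model of toluene this step's barrier goes from 1.3 kcal/mol to 1.8 kcal/mol: a change of +0.5 kcal/mol. With 64 steps of this class counted, this change of medium moves the barrier by +0.5 kcal/mol in the median; +0.2 kcal/mol to +0.8 kcal/mol covers eight of ten steps; this step belongs to those counted and lies within that span. With a further step of the class in view, its barrier in the gas phase plus 0.5 kcal/mol stands for the one in the conductor-like model of toluene; the margin on that is 0.3 kcal/mol (so far does the span reach from its median); the margin speaks of the shift alone and leaves open whether the continuum model is right; the margin of this class is larger than half of its median shift (0.3 kcal/mol against 0.5 kcal/mol): in eight of ten counted steps the barrier shifts the same way, by +0.2 kcal/mol at one end and +0.8 kcal/mol at the other. Put to this step, the rule gives 1.3 kcal/mol plus 0.5 kcal/mol, or 1.8 kcal/mol: to the tenth the barrier computed in the conductor-like model of toluene; without the 0.5 kcal/mol of the rule the gap is 0.5 kcal/mol.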